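`Cl[C:8]([CH:9]=[CH2:2])=[CH2:7].FC[CH:3]=[O:6]`

Both reactions use the same diene, `Cl[C:8]([CH:9]=[CH2:2])=[CH2:7]`, with chlorine on C8, and both join it to the carbonyl group of an aldehyde. The ends of the diene, C7 and C2, are the atoms that react, and on the aldehyde the reacting atoms are C3 and O6. The fluoro member is drawn as `Cl[C:8]([CH:9]=[CH2:2])=[CH2:7].FC[CH:3]=[O:6]>>FC[C@@H:3]1[CH2:7][C:8](Cl)=[CH:9][CH2:2][O:6]1`. Two bonds form, C7-C3 and C2-O6, and a six-membered ring with one oxygen in it closes. In the drawn product C8-C9 rises to a double bond, while C7-C8, C9-C2 and C3-O6 each drop to a single bond. All of this is common to the two reactions.

The one change lies in the aldehyde. The fluoro member starts from `[O:6]=[CH:3]CF`, the pentafluorophenyl member from `[O:6]=[CH:3]Cc1c(F)c(F)c(F)c(F)c1F`. In both, the varied group stands on the methylene carbon bonded to C3. No bond to that carbon forms or breaks in the step, whereas its neighbour C3 gains one. The group thus sits on no reacting atom, and the carbon that carries it is next to one.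

What does the exchange do to the barrier? What does it do to C7-C3, the new bond at the atom nearest the group, and what to C2-O6, the new bond at the other end of the forming ring?

For the energies, unless something else is named, barriers are counted from the separated molecules and given in electronic energy, in the gas phase, at ωB97M-V/def2-TZVP//B3LYP-D3(BJ)/def2-SVP. Going from the pentafluorophenyl member to the fluoro member lowers the barrier in electronic energy above the separated molecules at ωB97M-V/def2-TZVP//B3LYP-D3(BJ)/def2-SVP in the gas phase by 2.0 kcal/mol, from 24.9 kcal/mol to 22.9 kcal/mol.

Now the transition states. In each, the reacting atoms form a ring of six atoms, and each is exo. For this part, bond orders are Wiberg bond orders in the IAO basis and charges are IAO charges, at B3LYP-D3(BJ)/def2-SVP. How far has C7-C3 come, the bond nearest the change? How far has C2-O6 come? What charges sit on C7, C2, C3 and O6? The two members are about the same in the share of its change in bond order that C7-C3 has made, the share of its change in bond order that C2-O6 has made, the charge on C7, the charge on C2, the charge on C3 and the charge on O6, all at the transition state.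

In the fluoro member the two new bonds can be set against each other: at the transition state of the fluoro member, C2-O6 is less advanced than C7-C3.

Where does the step end for each member? The reaction energy in electronic energy between the separate, relaxed molecules of the two sides at ωB97M-V/def2-TZVP//B3LYP-D3(BJ)/def2-SVP in the gas phase for the pentafluorophenyl member, -30.0 kcal/mol, and that for the fluoro member, -30.8 kcal/mol, are about the same.

One comparison remains for the barrier itself: the barrier in electronic energy above the separated molecules at B3LYP-D3(BJ)/def2-SVP in the gas phase for the fluoro member, 17.0 kcal/mol, is lower than that for the pentafluorophenyl member, 19.2 kcal/mol.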